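Start with what the forecaster could see, and what it could not. It had the structures, the bonds that change, the level and the medium. It had no number of the calculation: no barrier, no length, no charge. So look at what it looked at, with the reacting atoms labelled: `C[C:6]#[N+:2][S-:5].COC(=O)[C:3]#[C:7]C(F)(F)F>>COC(=O)[c:3]1[s:5][n:2][c:6](C)[c:7]1C(F)(F)F`.

The step drawn here, read from left to right, is a 1,3-dipolar cycloaddition of a nitrile sulfide to an alkyne.

Partner A is `C[C:6]#[N+:2][S-:5]`, which bears N2, S5 and C6, and partner B is `COC(=O)[C:3]#[C:7]C(F)(F)F`, which bears C3 and C7.

Read the drawing atom by atom. In partner A, C6 carries the methyl group and is triply bonded to N2, and N2 is bonded to S5. N2 has a formal plus charge and S5 a formal minus charge. In partner B, a triple bond joins C3 and C7. C3 carries the ester group, and C7 carries the trifluoromethyl group. Two bonds form, C6-C7 and S5-C3. The drawn product has a five-membered ring.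

What would you conclude from that drawing alone? The forecaster reasoned that the ester group and the trifluoromethyl group made the alkyne electron-poor. The forecaster judged the nitrile sulfide to be electron-rich and unstable. It expected a low barrier from that pairing. The forecaster also reasoned that the step would run strongly downhill, and it concluded that the transition state would be early.

And the two forming bonds? The forecaster reasoned that C6 was the smaller, more compact end of the dipole. It expected C6-C7 to be considerably shorter than S5-C3 at the transition state. The large, soft sulfur end should reach further, and its bond to C3 should lag. The forecaster guessed one value for the barrier and one for each of these two distances.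

Now to the calculation, and first to its convention: energies are given in electronic energy at PBE0-D3(BJ)/def2-TZVP//B3LYP-D3(BJ)/def2-SVP in the gas phase, unless something else is named, and a barrier is counted from the separated molecules. Begin with the two ends of the step, where the calculation has a -95.0 kcal/mol reaction energy in electronic energy between the separate, relaxed molecules of the two sides at PBE0-D3(BJ)/def2-TZVP//B3LYP-D3(BJ)/def2-SVP in the gas phase.

How high is the climb between them? The calculation gives a 7.6 kcal/mol barrier in electronic energy above the complex of the two partners at PBE0-D3(BJ)/def2-TZVP//B3LYP-D3(BJ)/def2-SVP in the gas phase. A second starting point brings us to a 1.9 kcal/mol barrier in electronic energy above the separated molecules at PBE0-D3(BJ)/def2-TZVP//B3LYP-D3(BJ)/def2-SVP in the gas phase. The blind forecast of 11.0 kcal/mol for the barrier in electronic energy above the separated molecules at PBE0-D3(BJ)/def2-TZVP//B3LYP-D3(BJ)/def2-SVP in the gas phase was 9.1 kcal/mol too high.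

Next, the geometry of the saddle point. Take the carbon end of the dipole, where the optimised structure has C6-C7 measuring 2.39 Å at the transition state. The forecast of 2.25 Å for C6-C7 was 0.14 Å too short, which counts as a hit. For comparison, you can set beside it C6-C7 measuring 1.44 Å at the product end of the path.

Move to the sulfur end, and you find S5-C3 measuring 2.71 Å at the transition state. The forecast of 2.55 Å for S5-C3 was 0.16 Å too short. The matching value in the ring is S5-C3 measuring 1.72 Å at the product end of the path.

What does it cost to bring each partner into its shape at the saddle point? The electronic distortion energy of partner A at B3LYP-D3(BJ)/def2-SVP in the gas phase, 9.1 kcal/mol, and that of partner B, 9.4 kcal/mol, are about the same. Set against those costs is an electronic interaction energy of -19.3 kcal/mol between the two distorted partners at the transition state at B3LYP-D3(BJ)/def2-SVP in the gas phase.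

Which orbitals face each other? For partner A, you read the HOMO of partner A at -5.7 eV at B3LYP-D3(BJ)/def2-SVP and the LUMO of partner A at -0.2 eV at B3LYP-D3(BJ)/def2-SVP. For partner B, the corresponding pair is the HOMO of partner B at -8.4 eV at B3LYP-D3(BJ)/def2-SVP and the LUMO of partner B at -2.1 eV at B3LYP-D3(BJ)/def2-SVP. Now cross the two pairs. The gap from the HOMO of partner A to the LUMO of partner B at B3LYP-D3(BJ)/def2-SVP, 3.6 eV, is smaller than the gap from the HOMO of partner B to the LUMO of partner A at B3LYP-D3(BJ)/def2-SVP, 8.2 eV.

Which way does charge move? For that question, and for the bonds after it, one definition is needed: the bond orders are of Wiberg's kind, in the IAO basis and the charges are IAO charges, at B3LYP-D3(BJ)/def2-SVP. Counted over whole molecules, partner A has given up 0.18 e of charge at the transition state, and partner B has taken up 0.18 e of charge at the transition state.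

Now look at single atoms, and keep each one beside its value in the reactant. For the sulfur, compare -0.14 e on S5 at the reactant end of the path with 0.06 e on S5 at the transition state. For the carbon at the other end of the dipole, compare 0.13 e on C6 at the reactant end of the path with 0.14 e on C6 at the transition state. On the alkyne, compare -0.08 e on C7 at the reactant end of the path with -0.14 e on C7 at the transition state. Its other carbon gives 0.00 e on C3 at the reactant end of the path and -0.02 e on C3 at the transition state.

How far have the bonds come? The bond order of C6-C7 at the transition state, 0.20, and that of S5-C3, 0.21, are about the same. On the two triple bonds of the drawing, you read C6-N2 with a bond order of 2.24 at the transition state and C7-C3 with a bond order of 2.51.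

Put the forming bonds on a scale from reactant to product. C6-C7 has made 16% of its change in bond order, and S5-C3 has made 17% of its change in bond order. The two forming bonds have made 17% of their change in bond order on average, and the calculation reports a synchronicity of 0.95 at the transition state. At the transition state, S5-C3 and C6-C7 are about equally far along. Along the path the bonds change in one stage.

Where on the path, then, does the saddle point lie? The blind forecast that the transition state would be early holds: the transition state is early.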